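Asked is how the step `c1csc([C:8]#[N+:9][O-:1])c1.C1[CH:5]=[CH:7]1>>c1csc([C:8]2=[N:9][O:1][C@@H:7]3C[C@H:5]23)c1` runs from its reactant end to its product end, and how high its barrier is.

Two bonds have to form, C8-C5 and O1-C7, and nothing is broken outright. C5-C7, drawn double in the reactant, drops to a single bond, and C8-N9, drawn triple, is drawn double in the product. As drawn, from left to right, this step is a 1,3-dipolar cycloaddition of a nitrile oxide to an alkene.

The first partner is `[O-:1][N+:9]#[C:8]c1cccs1`. In it C8 carries the thiophene ring and is joined by the triple bond to N9, which bears the formal positive charge, and N9 is joined to O1, which bears the formal negative charge. The second partner is `[CH:7]1=[CH:5]C1`, a three-membered ring made of C5, C7 and a methylene carbon, with C5 and C7 joined by the double bond. The three atoms C8, N9 and O1 span that double bond: C8 reaches C5, and O1 reaches C7. In the product `c1csc([C:8]2=[N:9][O:1][C@@H:7]3C[C@H:5]23)c1` a five-membered ring runs through C8, N9, O1, C7 and C5, and it shares C5-C7 with the three-membered ring. N9 and O1 stay joined there, and their formal charges are gone. As drawn, no bond of the thiophene ring or of the methylene carbon is made or broken.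

For the numbers that come, energies are given in electronic energy at B3LYP-D3(BJ)/def2-SVP in the gas phase and a barrier is counted from the complex of the two partners, unless something else is named. Charges are IAO charges and bond orders are Wiberg bond orders in the IAO basis. Along the path the bonds change in one stage.

The atoms to watch are the two pairs that have to meet. For C8-C5 and O1-C7, the point at 3% of the stretch of the path in which the bonds change has an electronic energy at B3LYP-D3(BJ)/def2-SVP in the gas phase of 7.1 kcal/mol above the complex of the two partners, with 2.53 Å for C8-C5 (bond order 0.07), 2.60 Å for O1-C7 (0.06).

Where does the transition state lie? The transition state is reached at 24% of the stretch of the path in which the bonds change. Early or late is judged here by the bond orders: on average the two forming bonds have come 20% of their way at the transition state (early under 40%, late over 60%), which makes it early; the place on the way, in per cent of the stretch, is a second measure.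

How high is the barrier? The calculation gives a barrier of 10.5 kcal/mol in electronic energy above the complex of the two partners at B3LYP-D3(BJ)/def2-SVP in the gas phase. Beside it stands a barrier of 12.9 kcal/mol in electronic energy above the complex of the two partners at ωB97M-V/def2-TZVP//B3LYP-D3(BJ)/def2-SVP in the gas phase.

Back at the pairs C8-C5 and O1-C7, the point at 77% of the stretch of the path in which the bonds change has an electronic energy at B3LYP-D3(BJ)/def2-SVP in the gas phase of 31.1 kcal/mol below the complex of the two partners, with 1.62 Å for C8-C5 (bond order 0.92), 1.88 Å for O1-C7 (0.72). From the point at 77% of that stretch the energy has 33.5 kcal/mol yet to fall to the minimum at the product end of the path. Computed for the step is a reaction energy of -64.6 kcal/mol in electronic energy between the minima at the two ends of the path at B3LYP-D3(BJ)/def2-SVP in the gas phase. B3LYP-D3(BJ)/def2-SVP puts this step's reaction energy too high: on the same geometries ωB97M-V/def2-TZVP gives -73.0 kcal/mol.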